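Student: In `C[N:8]([C:2](N)=O)[CH:3]=[CH2:9]>>C/[N:8]=[CH:3]\[CH2:9][C:2](N)=O`, which bonds change, and what does the barrier of this step come to in two kinds of calculation?

Tutor: C2-C9 has to be made and N8-C2 has to be broken; those are the two bonds that appear and vanish in this step. What is called its class here: steps of two public data sets, computed anew, whose bonds form, break and change in order between the same elements and in the same pattern as this one's.

Take the reactant as drawn. N8 carries three carbon groups and no hydrogen. One is a methyl group, and it stays on N8 in the product. The second is C2, the carbonyl carbon of a urea. C2 bears a double-bonded oxygen and an amino group as well as N8, and the amino group holds the second nitrogen of the urea, which has no label. The third is a vinyl group: C3 is attached to N8 and carries one hydrogen, and C9 is the methylene end, with two hydrogens, joined to C3 by the double bond.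

The unit that changes its place is C2 with its oxygen and its amino group. It leaves N8 and becomes attached to C9, which is two bonds away from N8 in the reactant. The oxygen and the amino group stay on C2, and no hydrogen changes its atom. N8-C3 rises to a double bond. C3-C9 drops to a single bond. At the saddle point the reacting atoms N8, C2, C9 and C3 form a ring of four atoms.

The product is an isomer of the reactant, and neither carries a formal charge. What is new in it is an imine and an amide: N8 now bears the methyl group and the double bond to C3, and C9 is a methylene group linking C3 to the amide carbon C2.

The geometries come from B3LYP-D3(BJ)/def2-SVP; the barriers, electronic energies in the gas phase, count from the minimum at the reactant end of the path. This step's barrier reads 85.4 kcal/mol at M06-2X/def2-TZVP and 85.1 kcal/mol at ωB97M-V/def2-TZVP, a move by -0.3 kcal/mol. Its class, 196 steps computed alike, has a median of -1.6 kcal/mol for that change, with eight of ten from -2.2 kcal/mol to 0.0 kcal/mol: this step lies inside that span. What to allow for on a next step of this class computed alike: 1.6 kcal/mol around the barrier at M06-2X/def2-TZVP with the class's median added, as in eight of ten or more of these steps. On this step itself 85.4 kcal/mol with the median added gives 83.8 kcal/mol, 1.3 kcal/mol from the 85.1 kcal/mol at ωB97M-V/def2-TZVP: within that allowance; without the median added the miss is 0.3 kcal/mol; this step is itself among the 196 steps counted.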